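The question: which bonds change between which atoms in `COC(=O)C[C:3]1=[CH:8][CH:5]=[CH:2][C@:9]1(C)[CH:7]=O>>COC(=O)C[C:3]1=[C:9](C)[C@@H:2]([CH:7]=O)[CH:5]=[CH:8]1`, and what does the calculation give for the barrier of this step?

C9 is the quaternary ring carbon: it carries a methyl group and a formyl group, whose carbon is C7, and its ring neighbours are C2 and C3. C3 carries a methylene linked to the ester group of a methyl ester, and it stands in a double bond to C8. C2 carries one hydrogen and stands in a double bond to C5. C5 and C8 each carry one hydrogen, and the bond between them is drawn single. The step drawn here, read from left to right, is a [1,5]-sigmatropic shift of an acyl group around a cyclopentadiene ring.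

The reactant `COC(=O)C[C:3]1=[CH:8][CH:5]=[CH:2][C@:9]1(C)[CH:7]=O` is a five-membered carbon ring with two double bonds and one saturated ring carbon. The formyl carbon C7 is bonded to C9 in the reactant and to C2 in the product. C7-C9 breaks and C7-C2 forms in the same step. No ring bond breaks, but the double bonds of the ring change places: C9-C3 rises to a double bond, C5-C8 rises to a double bond, C2-C5 drops to a single bond, and C8-C3 drops to a single bond.

In the product `COC(=O)C[C:3]1=[C:9](C)[C@@H:2]([CH:7]=O)[CH:5]=[CH:8]1`, C2 is the saturated ring carbon and bears the formyl group and one hydrogen, while C9 bears the methyl group and is doubly bonded to C3. Each structure is drawn with one defined stereocentre: C9 in the reactant, C2 in the product.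

Gas phase, electronic energies, barriers from the reactant at its lowest located minimum; the geometries come from B3LYP-D3(BJ)/def2-SVP. -0.6 kcal/mol: by so much this step's barrier moves from B3LYP-D3(BJ)/def2-SVP, 14.6 kcal/mol, to B3LYP-D3(BJ)/def2-TZVP, 14.0 kcal/mol. For that change the class's median is +0.3 kcal/mol over 60 steps computed alike; eight of ten lie between -0.4 kcal/mol and +1.1 kcal/mol; this step lies under the lower end of that span. A small median move, +0.3 kcal/mol: on a next step of this class computed alike allow for 0.8 kcal/mol around the barrier at B3LYP-D3(BJ)/def2-SVP with the median added: so near the sum came to the barrier at B3LYP-D3(BJ)/def2-TZVP in eight of ten or more of these steps. For this step the sum is 14.9 kcal/mol and the barrier at B3LYP-D3(BJ)/def2-TZVP 14.0 kcal/mol: 0.9 kcal/mol apart, outside the allowance.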